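I start with what is drawn. The reactant is `c1cncc([C:8]2=[CH:5][CH:7]=[CH:6]C[CH2:1]2)c1`. A pyridyl group sits on C8. C8 is double-bonded to C5, C5 is joined to C7, and C7 is double-bonded to C6. That is a diene inside a six-membered carbon ring. C1 is the saturated neighbour of C8 and carries H1. One methylene group links C1 and C6.

Now the product, `c1cncc([C:8]2=[CH:1]C[CH2:6][CH:7]=[CH:5]2)c1`. The former H1 stands on C6. The pyridyl group is still on C8. I list the changes. H1-C1 breaks. H1-C6 forms. C1-C8 rises to a double bond. C5-C7 rises to a double bond. C8-C5 drops to a single bond. C7-C6 drops to a single bond. One hydrogen moves, and the double bonds shift around it.

What would one expect from this alone? The forecaster reasoned that this is a hydrogen shift over a cyclic array of six electrons. It reasoned that the loss of one bond to H1 and the making of the other are parts of one motion, so neither should go ahead of the other. The path should therefore run in a single smooth stage. The forecaster judged that the transition state would be central. For the height, the forecaster argued that the ring keeps the two end carbons apart, so the hydrogen would have to cross a wide gap. It thought that this would push the cost up. The forecaster assumed that the pyridyl group would be a spectator, and it expected the group's conjugation with the diene to add something to the barrier.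

Now I walk the path. I need conventions before any number. For the energies, the level is B3LYP-D3(BJ)/def2-SVP in the gas phase and the energies are given in electronic energy, unless something else is named; a barrier is counted from the minimum at the reactant end of the path. For the bonds, bond orders are Wiberg bond orders in the IAO basis and charges are IAO charges.

I look at H1 near the reactant end and ask where it stands between its two carbons. In the calculation, 7% into the stretch of the path in which the bonds change, the electronic energy at B3LYP-D3(BJ)/def2-SVP in the gas phase stands at 21.4 kcal/mol above the minimum at the reactant end of the path; H1-C6 is 1.99 Å long (bond order 0.05), H1-C1 is 1.13 Å long (0.86).

Where is the top? I locate it on the same scale: the transition state lies at 50% of the stretch of the path in which the bonds change. On that location, the blind forecast that the transition state would be central holds: judged by how far the bond changes have come, the transition state is central.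

How high is it? The computed path has a barrier of 44.6 kcal/mol in electronic energy above the minimum at the reactant end of the path at B3LYP-D3(BJ)/def2-SVP in the gas phase. A second level on the same geometry yields a barrier of 45.2 kcal/mol in electronic energy above the minimum at the reactant end of the path at ωB97M-V/def2-TZVP//B3LYP-D3(BJ)/def2-SVP in the gas phase. As to the height, the blind forecast of 38.0 kcal/mol for the barrier in electronic energy above the minimum at the reactant end of the path at B3LYP-D3(BJ)/def2-SVP in the gas phase lies 6.6 kcal/mol under the calculated value.

Next I check each bond to H1 on its own. For the one that goes, H1-C1 reaches half of its change at 48% of the stretch of the path in which the bonds change. For the one that comes, H1-C6 reaches half of its change at 52% of that stretch. Concerning the sequence, the blind forecast that the two bonds would change together along the path holds: along the path H1-C1 and H1-C6 change together.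

I go on to the product end and look at H1 again. There, 93% into the stretch of the path in which the bonds change, the electronic energy at B3LYP-D3(BJ)/def2-SVP in the gas phase stands at 22.3 kcal/mol above the minimum at the reactant end of the path; H1-C6 is 1.13 Å long (bond order 0.86), H1-C1 is 2.01 Å long (0.05).

One question is left: how many stages does the path have? The blind forecast that the path would run in one stage holds: along the path the bonds change in one stage.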